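`[Au+:2]<-1(<-[C:1](#[CH:4]1)C[NH:6][C:3](CCO/[N:7]=C/C1CCC1)=[O:5])<-[C]1N(C=CN1c1c(C)cc(cc1C)C)c1c(cc(C)cc1C)C`

Next to the metal: a terminal alkyne, held side-on by Au2 through C1 and C4, plus a ring ligand bound through its carbene carbon. Here is the step. `[Au+:2]<-1(<-[C:1](#[CH:4]1)C[NH:6][C:3](CCO/[N:7]=C/C1CCC1)=[O:5])<-[C]1N(C=CN1c1c(C)cc(cc1C)C)c1c(cc(C)cc1C)C>>[Au:2](/[CH:4]=[C:1]1/[O:5][C:3](=[NH+:6]C1)CCO/[N:7]=C/C1CCC1)<-[C]1N(c2c(C)cc(cc2C)C)C=CN1c1c(C)cc(C)cc1C`. The origin of both geometries and energies is OrbMol v2 (a neural network potential). The ligands on Au2 at the start include a dimesityl imidazolylidene carbene. Now the tether. From C1 a methylene carbon leads to an amide nitrogen carrying H6, and that nitrogen sits on C3, the carbonyl carbon bearing O5. Beyond C3 an ethylene linker runs to an oxygen bonded to N7, part of an oxime ether that ends in a cyclobutyl ring. In the end drawing, C4 is a vinyl carbon on Au2, and a new ring holds C1, O5, C3, the nitrogen and the methylene carbon, with H6 still on that nitrogen. As drawn, C1-O5 forms while Au2-C1 breaks. The step is the closure of a five-membered ring by an amide oxygen on a gold-bound alkyne. The complex is a singly charged cation, taken without a counterion. The drawing leaves some questions open. How far has O5 come towards C1 at the top, and how much hold does Au2 keep on C1 there? What happens to the alkyne unit and the carbonyl along the way? Does H6 get anywhere near N7? Now the shape, point by point. C1-O5 runs from 2.06 Å at the top to 1.47 Å at the finish. Au2-C1 stands at 2.62 Å at the top, against 2.25 Å at the outset and 2.94 Å at the finish. Au2-C4 passes from 2.20 Å at the outset to 2.11 Å at the top and to 2.04 Å at the finish, and the angle Au2-C4-C1 goes from 76° at the outset to 99° at the top and to 121° at the finish. C4-C1 goes from 1.22 Å through 1.25 Å at the top to 1.31 Å, while O5-C3 goes from 1.22 Å through 1.24 Å at the top to 1.29 Å. H6···N7 comes to 2.6 Å at the top, against 3.0 Å at the outset and 1.9 Å at the finish. On to the energies. OrbMol v2 was fitted to ωB97M-V/def2-TZVPD; a small network trained at that level on like steps corrected the electronic energies. The electronic energies hold no zero-point energy. Counting starts at the starting minimum, with gas-phase electronic energy. This step carries a 7.4 kcal/mol barrier. The barrier comes from a single initial conformer. The second minimum sits 10.4 kcal/mol below the first. That leaves a barrier that comes to 17.8 kcal/mol for the way back. Only this step of the cycle was computed.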